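What can be read off the drawing before any number is asked for? The reactant is `[H]/[N:5]=[C:9](\N)N[NH:8][CH:4]=O`. The formyl carbon C4 bears an oxygen and a hydrogen and is bonded to N8. N8 carries one hydrogen and is bonded to a second nitrogen, which in turn sits on C9. C9 holds an amino group as well and is double-bonded to N5, the imine nitrogen with its single hydrogen. The product is `N[C:9]1([NH:5][CH:4]=O)N[NH:8]1`.

Which bonds differ between the two drawings? N8-C4 breaks and C4-N5 forms, so the formyl group sits on another nitrogen in the product. N8-C9 forms, and a three-membered ring of C9 and the two hydrazine nitrogens closes. C9-N5 drops to a single bond. The reacting atoms N8, C4, N5 and C9 make up a ring of four at the saddle point.

What would one say about that saddle point from the structures alone? The forecaster reasoned that the lone pair on N5 attacks the carbonyl carbon C4. It expected this attack to have gone a good distance at the saddle point, so that the new bond should stand only somewhat above a normal single bond in length. The forecaster thought that the old amide bond would be stretched but still present. The forecaster argued that this amide bond has partial double-bond character and would keep some of it, so the forming bond should have moved further in bond order than the breaking one.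

How long are the three bonds, then? The calculation gives N8-C9 at 2.00 Å and C4-N5 at 1.51 Å and N8-C4 at 2.11 Å at the transition state. On the forming bond to the formyl carbon: the forecast of 1.60 Å for C4-N5 came out 0.09 Å too long, which counts as a hit. On the breaking one: the forecast of 1.95 Å for N8-C4 came out 0.16 Å too short.

A length alone does not say how much of a bond is there, and a definition has to come in: by bond order is meant the Wiberg bond order in the IAO basis, by charge the IAO charge, at B3LYP-D3(BJ)/def2-SVP on the data set's geometries. For the formyl transfer the calculation finds that C4-N5 has made 72% of its change in bond order at the transition state, and that N8-C4 has made 71% of its change in bond order. On which of these is further along: the blind forecast that C4-N5 would be further along than N8-C4 at the transition state does not hold: at the transition state, C4-N5 and N8-C4 are about equally far along.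

And the ring closure? Here N8-C9 has made 24% of its change in bond order at the transition state, and N8-C4 is further along than N8-C9 at the transition state. What has become of the old imine bond? The calculation gives a bond order of 1.30 for C9-N5 at the transition state. Where does the charge sit while N8 holds only partial bonds to both carbons? The calculation puts -0.56 e on N8 and 0.44 e on C9. Across the bonds, the three forming and breaking bonds have made 56% of their change in bond order on average, and the transition state is central.

Only now the height. What did the structures suggest? The forecaster reasoned that an amide bond is given up, that the conjugation around C9 is destroyed and that a three-membered ring has to be made. It expected the saddle point to carry much of that cost, because N8 would have to swing onto C9 while still partly attached to C4. It therefore expected a barrier above those of ordinary acyl transfers.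

Before any energy, what is being counted must be known: barriers are counted from the reactant as the data set optimised it on its own; unless something else is named they are given in electronic energy, in the gas phase, at B3LYP-D3/TZVP. The energies are the RGD1 data set's own, at B3LYP-D3/TZVP; the set assigned the saddle point to this reaction with a trained classifier and reports no path followed from it at a DFT level; bond orders and charges are ours, at B3LYP-D3(BJ)/def2-SVP on the data set's geometries. The calculation gives a barrier of 65.4 kcal/mol in electronic energy at B3LYP-D3/TZVP in the gas phase (above the reactant as the data set optimised it on its own). On that height: the blind forecast of 58.0 kcal/mol for the barrier in electronic energy at B3LYP-D3/TZVP in the gas phase (above the reactant as the data set optimised it on its own) came out 7.4 kcal/mol too low. How do the two sides compare? The calculation gives a reaction energy of 24.9 kcal/mol in electronic energy at B3LYP-D3/TZVP in the gas phase (between the molecules of the two sides, each as the data set optimised it on its own). For the way back, what remains is a 40.5 kcal/mol reverse barrier in electronic energy at B3LYP-D3/TZVP in the gas phase (above the product as the data set optimised it on its own).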